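`N#C[C:8](=[CH2:5])[CH-:3][N+:6]#[C:2]C1OCCO1`

On the left of the drawing, C8 carries the cyano group and is bonded to the methylene end C5 and to C3. C3 bears the negative charge and is bonded to the positively charged N6, and N6 is triply bonded to C2. C2 carries a five-membered ring with two oxygens, attached through the ring carbon that stands between those oxygens. The reaction as drawn is `N#C[C:8](=[CH2:5])[CH-:3][N+:6]#[C:2]C1OCCO1>>N#C[C:8]1=[CH:3][N:6]=[C:2](C2OCCO2)[CH2:5]1`.

The step drawn here, read from left to right, is a 1,5-electrocyclisation of a C-vinyl nitrile ylide.

The drawing shows one new bond: C2-C5 forms and closes the ring. C3-C8 rises to a double bond, C8-C5 drops to a single bond, and C2-N6 is drawn triple on the left and double on the right. How high is the barrier to closing C2-C5, and how much does that figure differ from one level of theory to another?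

The reactant, the saddle point and the product were optimised at B3LYP-D3(BJ)/def2-SVP, and every other level here is a single point on those structures. The level is B3LYP-D3(BJ)/def2-SVP in the gas phase, the energies are given in electronic energy and a barrier is counted from the reactant at its lowest located minimum, unless something else is named. The climb to the saddle point comes out as a barrier of 14.8 kcal/mol in electronic energy above the reactant at its lowest located minimum at B3LYP-D3(BJ)/def2-SVP in the gas phase. For the whole step, the calculation has a reaction energy that comes to -41.3 kcal/mol in electronic energy between the reactant and the product, each at its lowest located minimum at B3LYP-D3(BJ)/def2-SVP in the gas phase.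

The first single point keeps the basis set and leaves out the dispersion term. Here the saddle point stands at a barrier of 15.8 kcal/mol in electronic energy above the reactant at its lowest located minimum at B3LYP/def2-SVP//B3LYP-D3(BJ)/def2-SVP in the gas phase. The whole step comes with a reaction energy that comes to -41.2 kcal/mol in electronic energy between the reactant and the product, each at its lowest located minimum at B3LYP/def2-SVP//B3LYP-D3(BJ)/def2-SVP in the gas phase.

The second single point keeps the functional and the dispersion term and changes the basis set. The ring closure now shows a barrier of 13.6 kcal/mol in electronic energy above the reactant at its lowest located minimum at B3LYP-D3(BJ)/6-31G(d)//B3LYP-D3(BJ)/def2-SVP in the gas phase. Beside it stands a reaction energy that comes to -43.5 kcal/mol in electronic energy between the reactant and the product, each at its lowest located minimum at B3LYP-D3(BJ)/6-31G(d)//B3LYP-D3(BJ)/def2-SVP in the gas phase. With B3LYP-D3(BJ)/def2-SVP as the reference, B3LYP-D3(BJ)/6-31G(d)//B3LYP-D3(BJ)/def2-SVP gives a barrier, counted from the reactant at its lowest located minimum, that is 1.2 kcal/mol lower, in electronic energy in the gas phase.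

The last two levels carry other names for both functional and basis set. What do they give for the same structures? The next one has a barrier of 14.5 kcal/mol in electronic energy above the reactant at its lowest located minimum at M06-2X/6-311+G(d,p)//B3LYP-D3(BJ)/def2-SVP in the gas phase. For the whole step it has a reaction energy that comes to -47.4 kcal/mol in electronic energy between the reactant and the product, each at its lowest located minimum at M06-2X/6-311+G(d,p)//B3LYP-D3(BJ)/def2-SVP in the gas phase. With B3LYP-D3(BJ)/def2-SVP as the reference, M06-2X/6-311+G(d,p)//B3LYP-D3(BJ)/def2-SVP moves the barrier, counted from the reactant at its lowest located minimum, by no more than 0.3 kcal/mol, in electronic energy in the gas phase: the two values count as about the same.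

The final single point puts the ring closure at a barrier of 14.1 kcal/mol in electronic energy above the reactant at its lowest located minimum at ωB97X-D/def2-TZVP//B3LYP-D3(BJ)/def2-SVP in the gas phase. Its figure for the whole step is a reaction energy that comes to -48.3 kcal/mol in electronic energy between the reactant and the product, each at its lowest located minimum at ωB97X-D/def2-TZVP//B3LYP-D3(BJ)/def2-SVP in the gas phase. With B3LYP-D3(BJ)/def2-SVP as the reference, ωB97X-D/def2-TZVP//B3LYP-D3(BJ)/def2-SVP moves the barrier, counted from the reactant at its lowest located minimum, by no more than 0.7 kcal/mol, in electronic energy in the gas phase: the two values count as about the same.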